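`C=C/[CH:3]=[C:1](Cl)\[CH:2]=[CH:7]/[CH3:9]`

Chlorine sits on C1 and a vinyl group on C3; C2 and C7 each bear one hydrogen, and C9 is a methyl carbon with H9 among its three hydrogens: `C=C/[CH:3]=[C:1](Cl)\[CH:2]=[CH:7]/[CH3:9]>>C=C[CH2:3]/[C:1](Cl)=[CH:2]\[CH:7]=[CH2:9]`.

As drawn, from left to right, this step is a [1,5]-sigmatropic hydrogen shift.

What is the reactant? It is an open chain of seven carbons with three double bonds, each separated from the next by one single bond. Two of these double bonds are C1-C3 and C2-C7; the third belongs to the vinyl group. Across C2-C7 the drawing places C1 and C9 cis.

Which atoms take part? C9, C7, C2, C1 and C3 form an unbranched stretch of five carbons, with C9 at one end and C3 at the other. C1, which bears the chlorine, is the direct neighbour of C3, which bears the vinyl group. Both substituents therefore stand at the C3 end of the stretch, and the C9 end carries hydrogens alone.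

What happens to the hydrogen? H9-C9 breaks and H9-C3 forms, in the same step.

And the carbon chain? C9-C7 rises to a double bond and C2-C1 rises to a double bond, while C7-C2 drops to a single bond and C1-C3 drops to a single bond. The seven carbons keep their sequence, and the chlorine stays on C1.

What is new in the product, `[CH2:9]=[CH:7]/[CH:2]=[C:1](/Cl)[CH2:3]C=C`? C3 now bears two hydrogens, the former H9 one of them, and stands between the vinyl group and C1. C9 has become a methylene end. The new double bonds C1-C2 and C7-C9 are joined by a single bond, and C3 separates them from the vinyl group.

In this class one molecule passes through the saddle point; level, geometries and harmonic frequencies: B3LYP-D3(BJ)/def2-SVP; an ideal gas, 298.15 K, 1 atm; barriers count from the reactant at its lowest located minimum.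

The Gibbs free energy of activation is the electronic barrier plus the changes in zero-point energy and thermal enthalpy, plus the entropy term, which is minus the temperature times the change in entropy.

In electronic energy 38.5 kcal/mol, in free energy 36.3 kcal/mol: this reaction's correction comes to -2.2 kcal/mol.

610 reactions of the class are counted: their median correction is -1.9 kcal/mol, and four of five run from -2.9 kcal/mol to -1.1 kcal/mol; here it lies inside that range.

Taking 1.9 kcal/mol off the electronic barrier of each of these reactions gave the one in free energy to within 1.0 kcal/mol in at least four cases in five: the margin to keep.

For this reaction the median correction gives 36.6 kcal/mol, the computed barrier 36.3 kcal/mol: a gap of 0.3 kcal/mol, inside the margin.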